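Start with what sits where in the methoxy case, drawn with its labels: `CO[C:8]([CH:1]=[CH2:9])=[CH2:4].C[C:7](C=O)=[CH2:5]>>CO[C:8]1=[CH:1][CH2:9][C@:7](C)(C=O)[CH2:5][CH2:4]1`. On the aldehyde partner `[CH2:5]=[C:7](C)C=O`, C7 carries a methyl group and a formyl group, and C5 next to it is a methylene end. The other partner has two methylene ends, C9 and C4. C4 is bonded to C8, and C9 is bonded to C1, which joins C8. In every member two bonds form, C9-C7 and C4-C5, and the reacting atoms make a ring of six atoms. In the drawn product C1-C8 rises to a double bond, while C9-C1, C8-C4 and C7-C5 each drops to a single bond.

The members differ in one place, the group on C8: methoxy in `[CH2:9]=[CH:1][C:8](=[CH2:4])OC`, trifluoromethyl in `[CH2:9]=[CH:1][C:8](=[CH2:4])C(F)(F)F`, fluoro in `[CH2:9]=[CH:1][C:8](=[CH2:4])F`, bromo in `[CH2:9]=[CH:1][C:8](=[CH2:4])Br` and chloro in `[CH2:9]=[CH:1][C:8](=[CH2:4])Cl`. C8 takes no new bond itself; it stands one bond from C4 and two bonds from C9. By the atom bonded to C8 the members sort into three groups: oxygen in the methoxy member, carbon in the trifluoromethyl member, and a halogen in the fluoro, bromo and chloro members.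

The forecaster reasoned that the aldehyde partner was the electron-poor one and that a more electron-rich diene would meet a lower barrier. The methoxy oxygen should push electron density into the diene, so that member should have the lowest barrier. The trifluoromethyl group should drain the diene, so that member should have the highest barrier. Each halogen should withdraw by induction and donate weakly, and all three should fall in between. Bromine should deactivate the diene least, chlorine should do so more and fluorine should do so most. The forecaster expected that the barriers would rise from methoxy through bromo, chloro and fluoro to trifluoromethyl.

How high are the barriers, then? For the energies, unless something else is named, barriers are counted from the separated molecules and given in electronic energy, in the gas phase, at ωB97M-V/def2-TZVP//B3LYP-D3(BJ)/def2-SVP. The blind forecast that the barriers would rise in the order the methoxy member, the bromo member, the chloro member, the fluoro member and the trifluoromethyl member does not hold: in rising order of the barrier in electronic energy above the separated molecules at ωB97M-V/def2-TZVP//B3LYP-D3(BJ)/def2-SVP in the gas phase: the methoxy member, 18.1 kcal/mol, and the trifluoromethyl member, 18.4 kcal/mol, about the same; the bromo member, 19.7 kcal/mol, and the chloro member, 19.8 kcal/mol, about the same; the fluoro member, 20.9 kcal/mol. Those five values cover a range of 2.8 kcal/mol between the lowest and the highest value of the barrier in electronic energy above the separated molecules at ωB97M-V/def2-TZVP//B3LYP-D3(BJ)/def2-SVP in the gas phase in the series.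

Now the product side. The calculation gives a reaction energy for the methoxy member of -43.2 kcal/mol in electronic energy between the separate, relaxed molecules of the two sides at ωB97M-V/def2-TZVP//B3LYP-D3(BJ)/def2-SVP in the gas phase. The trifluoromethyl group on C8 comes with a reaction energy for the trifluoromethyl member of -46.6 kcal/mol in electronic energy between the separate, relaxed molecules of the two sides at ωB97M-V/def2-TZVP//B3LYP-D3(BJ)/def2-SVP in the gas phase. The fluoro case has a reaction energy for the fluoro member of -43.9 kcal/mol in electronic energy between the separate, relaxed molecules of the two sides at ωB97M-V/def2-TZVP//B3LYP-D3(BJ)/def2-SVP in the gas phase. The bromo case stands at a reaction energy for the bromo member of -44.8 kcal/mol in electronic energy between the separate, relaxed molecules of the two sides at ωB97M-V/def2-TZVP//B3LYP-D3(BJ)/def2-SVP in the gas phase. The chloro case stands at a reaction energy for the chloro member of -44.7 kcal/mol in electronic energy between the separate, relaxed molecules of the two sides at ωB97M-V/def2-TZVP//B3LYP-D3(BJ)/def2-SVP in the gas phase. Does the reaction energy go along with the barrier here?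

Among the five members, in three of the five pairs that differ in both, the lower barrier in electronic energy above the separated molecules at ωB97M-V/def2-TZVP//B3LYP-D3(BJ)/def2-SVP in the gas phase goes with the lower reaction energy between the separate, relaxed molecules of the two sides, in the other two with the higher: the two do not go one way together; in three further pairs the barrier differs though the reaction energy does not.

Next come the transition states themselves. From here on, by bond order is meant the Wiberg bond order in the IAO basis, by charge the IAO charge, at B3LYP-D3(BJ)/def2-SVP. How far apart are the atoms of the first new bond to look at? In rising order of the length of C9-C7 at the transition state: the bromo member, 2.67 Å, and the chloro member, 2.68 Å, and the fluoro member, 2.68 Å, and the trifluoromethyl member, 2.69 Å, about the same; the methoxy member, 2.88 Å. And how evenly do the two new bonds come along? In rising order of the synchronicity at the transition state: the methoxy member, 0.41; the chloro member, 0.55, and the fluoro member, 0.55, and the trifluoromethyl member, 0.56, and the bromo member, 0.57, about the same.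

The transition state is early in all five members. For the methoxy group, on average the two forming bonds stand at 27% of their change in bond order at the transition state of the methoxy member. For the trifluoromethyl group, on average the two forming bonds stand at 32% of their change in bond order at the transition state of the trifluoromethyl member. Among the halogens, on average the two forming bonds stand at 32% of their change in bond order at the transition state of the fluoro member, on average the two forming bonds stand at 32% of their change in bond order at the transition state of the chloro member, and on average the two forming bonds stand at 32% of their change in bond order at the transition state of the bromo member. Which new bond has come further? C4-C5 is further along than C9-C7 at the transition state of the methoxy member, and at the transition state of the trifluoromethyl member, C4-C5 is further along than C9-C7. C4-C5 is further along than C9-C7 at the transition state of the chloro member; at the transition state of the fluoro member, C4-C5 is further along than C9-C7; at the transition state of the bromo member, C4-C5 is further along than C9-C7.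

C4 is the reacting atom right beside the group that varies. The methoxy case shows a charge of -0.29 e on C4 at the transition state of the methoxy member. The fluoro case shows a charge of -0.29 e on C4 at the transition state of the fluoro member. The chloro case shows a charge of -0.25 e on C4 at the transition state of the chloro member. The bromo case shows a charge of -0.25 e on C4 at the transition state of the bromo member. The trifluoromethyl case shows a charge of -0.23 e on C4 at the transition state of the trifluoromethyl member. Does the charge on C4 go along with the barrier here?

Among the five members, in three of the five pairs that differ in both, the lower barrier in electronic energy above the separated molecules at ωB97M-V/def2-TZVP//B3LYP-D3(BJ)/def2-SVP in the gas phase goes with the less negative charge on C4 at the transition state, in the other two with the more negative: the two do not go one way together; in three further pairs the barrier differs though that charge does not.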